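`CC[C:1](CC=O)([CH2:7]C)[Se@:2](C)=[O:8]`

The bonds that have to change are H7-O8, which forms, and H7-C7 and C1-Se2, which break, in the step `CC[C:1](CC=O)([CH2:7]C)[Se@:2](C)=[O:8]>>CC/[C:1](CC=O)=[CH:7]\C.C[Se:2][OH:8]`. As drawn, from left to right, this step is a selenoxide syn elimination. Read from the left, the reactant `CC[C:1]([CH2:7]C)(CC=O)[Se@:2](C)=[O:8]` has a selenium atom, Se2, bonded to three partners: the carbon C1, a methyl group and the oxygen O8. C1 carries, besides Se2, an ethyl group, a two-carbon chain that ends in an aldehyde group, and C7. C7 belongs to a second ethyl group and carries H7 along with its methyl group. Read atom by atom, a chain runs from O8 through Se2, C1 and C7 to H7, and the new bond H7-O8 joins its two ends. On the right stand two products. In `C/[CH:7]=[C:1](\CC)CC=O`, the ethyl group and the chain with the aldehyde group remain on C1, and C7 keeps its methyl group. C7-C1 rises to a double bond, and Se2-O8 drops to a single bond. In `C[Se:2][OH:8]`, Se2 holds its methyl group and O8, and O8 carries the former H7.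

The drawing leaves open how the energy runs between these two ends, and where along the way the highest point stands. Energies and bond orders are what the calculation adds. Unless something else is named, barriers are counted from the minimum at the reactant end of the path and given in electronic energy, in the gas phase, at B3LYP-D3(BJ)/def2-SVP. Bond orders are Wiberg bond orders in the IAO basis.

The atom to watch along the path is H7, which belongs to both H7-C7 and H7-O8. 1% into the stretch of the path in which the bonds change, the electronic energy at B3LYP-D3(BJ)/def2-SVP in the gas phase stands at 3.5 kcal/mol above the minimum at the reactant end of the path; H7-O8 is 2.05 Å long (bond order 0.05), H7-C7 is 1.11 Å long (0.89), C1-Se2 is 2.14 Å long (0.75).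

Where on the path does the transition state lie? The transition state is reached at 60% of the stretch of the path in which the bonds change. How far have the three forming and breaking bonds changed there? The three forming and breaking bonds have made 48% of their change in bond order at the transition state, on average: by that measure (under 40% early, over 60% late) it is central; where it lies on the way, in per cent of the stretch, is another measure. The path has a single stage. How high is the transition state? The calculation finds a 15.5 kcal/mol barrier at B3LYP-D3(BJ)/def2-SVP in the gas phase, in electronic energy, above the minimum at the reactant end of the path. Beside it stands a 24.1 kcal/mol barrier at ωB97M-V/def2-TZVP//B3LYP-D3(BJ)/def2-SVP in the gas phase, in electronic energy, above the minimum at the reactant end of the path.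

Beyond the transition state, the atoms to look at are H7, now between C7 and O8, and Se2 on C1. 96% into the stretch of the path in which the bonds change, the electronic energy at B3LYP-D3(BJ)/def2-SVP in the gas phase stands at 1.3 kcal/mol above the minimum at the reactant end of the path; H7-O8 is 0.99 Å long (bond order 0.80), H7-C7 is 1.92 Å long (0.07), C1-Se2 is 2.84 Å long (0.09). The path goes on beyond the point at 96% of that stretch: the energy there is still 16.6 kcal/mol above the minimum at the product end of the path. The step as a whole comes out with a -15.3 kcal/mol reaction energy at B3LYP-D3(BJ)/def2-SVP in the gas phase, in electronic energy, between the minima at the two ends of the path.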